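`CCC[C:9]1=[CH:1][CH:6]=[CH:4][C:8](C)(C)[S:2]1`

C9 carries a propyl group and C8 carries two methyl groups in `CCC[C:9]1=[CH:1][CH:6]=[CH:4][C:8](C)(C)[S:2]1>>CCC[C:9](/[CH:1]=[CH:6]\[CH:4]=[C:8](C)C)=[S:2]`. C1, C6 and C4 carry one hydrogen each, and S2 carries no group of its own. The step drawn here, read from left to right, is a six-electron ring opening of a 2H-thiopyran, in which the bond from sulfur to the saturated ring carbon breaks, to an open-chain thiocarbonyl compound with a cis middle double bond.

What is the molecule on the left? It is a six-membered ring with one sulfur atom and five carbon atoms. S2 is bonded to C9 and to C8. Double bonds join C9 to C1 and C6 to C4, with a single bond between C1 and C6, and C8 has four single bonds.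

What is the molecule on the right? It has no ring: the five former ring carbons form an open chain, with C9 at one end and C8 at the other, and S2 is bonded to C9 alone. C8 has three neighbours, C4 and the two methyl carbons.

Which bonds are gone and which are new? S2-C8 breaks, and no bond appears between atoms that were apart on the left. S2-C9 rises to a double bond, C6-C1 rises to a double bond and C8-C4 rises to a double bond. C1-C9 drops to a single bond and C4-C6 drops to a single bond.

A reaction energy is the difference between the reactant and the product, each at its lowest located minimum; both levels are run on one set of geometries, from B3LYP-D3(BJ)/def2-SVP; all energies are electronic energies in the gas phase.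

The reaction energy of this step is 9.1 kcal/mol at B3LYP/def2-SVP, 13.3 kcal/mol at B3LYP-D3(BJ)/def2-SVP; the shift is +4.2 kcal/mol.

Among the 290 steps counted for this class, shifts run from +1.4 kcal/mol to +4.0 kcal/mol in eight cases of ten, with a median of +2.7 kcal/mol; this step is among those counted and lies over that span.

On a further step of the class, its reaction energy at B3LYP/def2-SVP plus 2.7 kcal/mol stands for the one at B3LYP-D3(BJ)/def2-SVP; the margin is 1.3 kcal/mol, as far as that span reaches from the median; it is the shift's spread that the margin measures: how near either level comes to the true value is another matter.

This step by the rule: 9.1 kcal/mol plus 2.7 kcal/mol comes to 11.8 kcal/mol, against 13.3 kcal/mol at B3LYP-D3(BJ)/def2-SVP, 1.5 kcal/mol away, outside the margin.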